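Start at the reactant end of the path, where the two molecules are still separate structures and no bond has begun to change. The reaction as drawn is `CC(=O)[CH:1]=[N+:9]=[N-:8].C/[N:4]=[CH:2]/CC(F)F>>CC(=O)[C@@H:1]1[N:9]=[N:8][N:4](C)[C@H:2]1CC(F)F`. As drawn, from left to right, this step is a 1,3-dipolar cycloaddition of a diazo compound to an imine.

On the left stands the diazo compound `CC(=O)[CH:1]=[N+:9]=[N-:8]`. Reading along its chain, there is a methyl group, a carbonyl group, and then C1, which carries one hydrogen and is drawn with a double bond to N9. N9 carries the formal plus charge and is doubly bonded in turn to the end nitrogen N8, which carries the formal minus charge. The methyl and carbonyl groups make up an acetyl group, and that acetyl group sits directly on C1.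

The other molecule is the imine `C/[N:4]=[CH:2]/CC(F)F`. Its double bond runs between C2 and N4. N4 bears a methyl group. C2 bears one hydrogen and a difluoroethyl group: a methylene group, then a carbon with two fluorines and one hydrogen. The fluorines sit on the second carbon out from C2, and neither is on a reacting atom.

Now the bonds. Carbon C1 of the diazo compound meets carbon C2 of the imine, and C1-C2 forms. The end nitrogen N8 meets N4, and N8-N4 forms. That makes two new bonds, and no bond breaks. C1-N9 drops to a single bond, and C2-N4 drops to a single bond. N9-N8 is drawn as a double bond on both sides of the arrow.

The product is `CC(=O)[C@@H:1]1[N:9]=[N:8][N:4](C)[C@H:2]1CC(F)F`. Its ring runs C1, N9, N8, N4, C2 and back to C1: a five-membered ring with three nitrogens in a row, and the formal charges are gone. The acetyl group stays on C1, the difluoroethyl group on C2 and the methyl group on N4. C1 and C2 each keep their hydrogen and are drawn as stereocentres. At the saddle point the reacting atoms C1, N9, N8, N4 and C2 form a ring of five atoms, with the carbonyl of the acetyl group s-cis to the C1-N9 bond.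

Energies are electronic, at B3LYP-D3(BJ)/def2-SVP in the gas phase, counted from the complex of the two partners; how far a bond has come means the share made of its change in Wiberg bond order between the path's two ends. 27.5 kcal/mol is the barrier, -12.2 kcal/mol the reaction energy. The saddle point in numbers: C1-C2 2.04 Å (bond order 0.48) and N8-N4 2.07 Å (bond order 0.39). At the saddle point the two forming bonds have come 41% of their way on the mean; its class, 53 steps computed alike, has a median of 37%, with eight of ten from 33% to 41%: this step lies at the upper edge of that span, within a point of its end. Of these steps the half with a reaction energy of -14.6 kcal/mol or under has its saddle points at a median of 34%, the other half at 40%: in this class the bonds have come less far at the saddle points of the more downhill steps; this step is of the less downhill half. Three classes, computed alike and ordered by their median reaction energies, each with that median and, behind it, the median of how far the bonds have come at its saddle points: 180 steps of the kind a hydride shift from boron to carbon in the Lewis adduct of a borane and a carbonyl compound: -37.6 kcal/mol, 11%; this step's own class, 53 steps: -14.6 kcal/mol, 37%; 385 steps of the kind an azide-tetrazole ring closure: +0.9 kcal/mol, 36%. Over the steps of this step's class the bond in C1-C2's place is the further along at the saddle point in 60 of every 100, the one in N8-N4's place in 0; in 40 the two are level or no call can be made; for this step no call can be made. Within 4 points of the median of this step's class: there lie eight of ten or more of its steps, and so much a next step of the class has to allow for; less far the more downhill that next step is. At the more reliable ωB97M-V/def2-TZVP the median reaction energy for the azide-tetrazole ring closure would be about -5 kcal/mol in place of +0.9 kcal/mol, so over half of the steps counted for it are downhill, not uphill.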